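Student: In `C[C+]([CH:4]=[CH2:2])[C:5](C)=[CH2:6]>>CC1=[C:5](C)[CH2:6][CH2:2][CH+:4]1`, what does it take for the two ends of this cation to join?

Tutor: Let us aim at one pointed question: how far apart are C2 and C6 at the top of the climb? Begin with the left side. The formal charge stands on a central carbon that carries a methyl group and two arms. One arm is C4, which bears a hydrogen and is double-bonded to the methylene end C2. The other arm is C5, which bears a methyl group and is double-bonded to the methylene end C6.

Now look at the right side. The product holds a five-membered ring. The new bond is C2-C6, and this is the one bond that forms. C2-C4 drops to a single bond, and so does C5-C6. The formal charge now stands on C4, and a double bond joins C5 to the carbon that was central.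

As drawn, from left to right, this step is a 4 pi electrocyclic ring closure of a pentadienyl cation.

Return to the opening question. The optimised structure has C2-C6 at 2.32 Å at the transition state. Set beside that value, the ring in the product has C2-C6 at 1.53 Å at the product end of the path.

Before we ask how far each bond has come, one convention: charges are IAO charges and bond orders are Wiberg bond orders in the IAO basis, at B3LYP-D3(BJ)/def2-SVP. How far along is the new bond? C2-C6 stands at 27% of its change in bond order at the transition state, with C2-C6 with a bond order of 0.34. And what remains of the two drawn double bonds? The calculation places C2-C4 with a bond order of 1.49 and C5-C6 with a bond order of 1.47.

Do the two end carbons take up any charge on the way? C2 carries -0.13 e on C2 at the reactant end of the path and -0.15 e on C2 at the transition state. C6 carries -0.15 e on C6 at the reactant end of the path and -0.17 e on C6 at the transition state.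

Where between reactant and product does the saddle point lie? The transition state is early, and the path runs in one stage.

Now to the energies: the level is ωB97M-V/def2-TZVP//B3LYP-D3(BJ)/def2-SVP in the gas phase and the energies are given in electronic energy, unless something else is named; a barrier is counted from the reactant at its lowest located minimum. How high is the climb? The calculation gives a 3.5 kcal/mol barrier in electronic energy above the reactant at its lowest located minimum at ωB97M-V/def2-TZVP//B3LYP-D3(BJ)/def2-SVP in the gas phase.

And where does the step end? The two sides are separated by a reaction energy in electronic energy between the separate, relaxed molecules of the two sides at ωB97M-V/def2-TZVP//B3LYP-D3(BJ)/def2-SVP in the gas phase that comes to -32.0 kcal/mol.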